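In `N#CC1CCC[C:5](=[O+:7][O-:9])[CH2:6]CC1>>N#C[C@H]1CCC/[C:5]([O:7][OH:9])=[CH:6]\CC1`, H6-O9 has to be made and H6-C6 broken. As drawn, from left to right, this step is a 1,4-shift of a hydrogen from the syn alkyl group of a carbonyl oxide to its end oxygen. Hydrogen shifts across the eight-membered ring were not computed, so the 1,4-shift is not shown to be the fastest path of this carbonyl oxide. The reactant is an eight-membered carbocycle with two substituents on opposite ring carbons: the carbonyl oxide unit on C5 and a cyano group on the ring carbon that lies three methylene groups away from C5 along either arc. C5 carries no hydrogen; its three neighbours are O7, C6 and a ring methylene carbon. O7 bears the formal positive charge and the terminal O9 the formal negative charge. C6 is a ring methylene group, holding H6 and one further hydrogen. The atoms C6, C5, O7 and O9 form a chain, with H6 on one end of it. H6 passes from C6 to O9, and O9 becomes the hydroxyl oxygen of a hydroperoxide group on C5. C5-O7 drops to a single bond, and C6-C5 rises to a double bond, which lies inside the ring and keeps one hydrogen on C6. The product, an alkenyl hydroperoxide, carries no formal charges. The barriers told here are electronic energies, all at B3LYP-D3(BJ)/def2-SVP; as its zero a barrier has the reactant at its lowest located minimum; the structures are the gas-phase ones throughout, and a solvent model is laid on them in single-point calculations. For this step a barrier of 14.4 kcal/mol in the gas phase stands beside one of 15.8 kcal/mol in a conductor-like polarizable continuum model of toluene: a change of +1.4 kcal/mol. Taking the 63 counted steps of the class together, this change of medium moves the barrier by +1.0 kcal/mol in the median; +0.5 kcal/mol to +1.6 kcal/mol covers eight of ten steps; this step does not belong to those counted and lies within that span. If a further step of this class is in question, to get the barrier in the conductor-like model of toluene, add 1.0 kcal/mol to the one in the gas phase, plus or minus 0.6 kcal/mol, the farthest that the span runs from its median; the margin is as wide as the shift scatters in the class and says nothing of a model's accuracy; the margin of this class is larger than half of its median shift (0.6 kcal/mol against 1.0 kcal/mol): in eight of ten counted steps the barrier shifts the same way, by +0.5 kcal/mol at one end and +1.6 kcal/mol at the other, so the class gives the direction and not the size. Worked through for this step, 14.4 kcal/mol plus 1.0 kcal/mol equals 15.4 kcal/mol; in the conductor-like model of toluene the calculation finds 15.8 kcal/mol, a distance of 0.4 kcal/mol, inside the margin; without the 1.0 kcal/mol of the rule the gap is 1.4 kcal/mol.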